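The question is how high the barrier of the step `C[Si](C)(C)[C:6]1=[C:4](C(F)(F)F)[CH2:9][C:1](=[O:5])[CH2:2]1>>C[Si](C)(C)[C:6]([C:4](C(F)(F)F)=[CH2:9])=[CH2:2].[C-:1]#[O+:5]` stands at each of several levels of theory, and what going to each level does to it.

The reactant is a five-membered ring ketone. Its carbonyl carbon C1 carries O5 and sits between two methylene carbons, C2 and C9. C9 is bonded to C4, which bears the trifluoromethyl group, and C2 is bonded to C6, which bears the trimethylsilyl group; C4 and C6 share the ring double bond. C9-C1 and C2-C1 break, so C1 leaves with O5 as carbon monoxide. C1-O5 rises to a triple bond, C9-C4 and C6-C2 each rise to a double bond, and C4-C6 drops to a single bond, which leaves the two groups on the inner carbons of the diene. As drawn, from left to right, this step is a cheletropic loss of carbon monoxide from a cyclic ketone to a diene.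

The saddle point and the minima on both sides were optimised at B3LYP-D3(BJ)/def2-SVP; every other level is a single point on those geometries. Two matters are open. What does going to each other level do to the barrier, and what barrier stands at each? What reaction energy separates the two sides at each level? The level is B3LYP-D3(BJ)/def2-SVP in the gas phase and the energies are given in electronic energy, unless something else is named; a barrier is counted from the reactant at its lowest located minimum.

The dispersion term comes first: at B3LYP-D3(BJ)/def2-SVP, in electronic energy, the D3(BJ) dispersion term lowers the barrier, counted from the reactant at its lowest located minimum, by 1.9 kcal/mol. For another basis set, going from B3LYP-D3(BJ)/def2-SVP to B3LYP-D3(BJ)/6-31G(d)//B3LYP-D3(BJ)/def2-SVP, in electronic energy in the gas phase, lowers the barrier, counted from the reactant at its lowest located minimum, by 1.9 kcal/mol. Turning to a second functional, going from B3LYP-D3(BJ)/def2-SVP to PBE0-D3(BJ)/def2-SVP//B3LYP-D3(BJ)/def2-SVP, in electronic energy in the gas phase, raises the barrier, counted from the reactant at its lowest located minimum, by 7.3 kcal/mol. With a change of basis set on that functional, going from B3LYP-D3(BJ)/def2-SVP to PBE0-D3(BJ)/def2-TZVP//B3LYP-D3(BJ)/def2-SVP, in electronic energy in the gas phase, raises the barrier, counted from the reactant at its lowest located minimum, by 3.8 kcal/mol. For the third functional, going from B3LYP-D3(BJ)/def2-SVP to ωB97X-D/def2-TZVP//B3LYP-D3(BJ)/def2-SVP, in electronic energy in the gas phase, raises the barrier, counted from the reactant at its lowest located minimum, by 5.1 kcal/mol.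

Now the barriers themselves, in the same order of levels. The barrier in electronic energy above the reactant at its lowest located minimum in the gas phase, always with the saddle point and the minima on both sides as optimised at B3LYP-D3(BJ)/def2-SVP, comes to 54.9 kcal/mol at B3LYP-D3(BJ)/def2-SVP, 56.8 kcal/mol at B3LYP/def2-SVP, 53.0 kcal/mol at B3LYP-D3(BJ)/6-31G(d), 62.2 kcal/mol at PBE0-D3(BJ)/def2-SVP, 58.8 kcal/mol at PBE0-D3(BJ)/def2-TZVP and 60.0 kcal/mol at ωB97X-D/def2-TZVP.

The remaining matter is the energy between the ketone on one side and the diene with carbon monoxide on the other. The calculation arrives at a reaction energy in electronic energy between the separate, relaxed molecules of the two sides at B3LYP-D3(BJ)/def2-SVP in the gas phase that comes to 32.8 kcal/mol. The next two levels give a reaction energy in electronic energy between the separate, relaxed molecules of the two sides at B3LYP/def2-SVP//B3LYP-D3(BJ)/def2-SVP in the gas phase that comes to 30.1 kcal/mol and a reaction energy in electronic energy between the separate, relaxed molecules of the two sides at B3LYP-D3(BJ)/6-31G(d)//B3LYP-D3(BJ)/def2-SVP in the gas phase that comes to 32.2 kcal/mol. The second functional brings a reaction energy in electronic energy between the separate, relaxed molecules of the two sides at PBE0-D3(BJ)/def2-SVP//B3LYP-D3(BJ)/def2-SVP in the gas phase that comes to 43.3 kcal/mol and a reaction energy in electronic energy between the separate, relaxed molecules of the two sides at PBE0-D3(BJ)/def2-TZVP//B3LYP-D3(BJ)/def2-SVP in the gas phase that comes to 37.9 kcal/mol. The series closes with a reaction energy in electronic energy between the separate, relaxed molecules of the two sides at ωB97X-D/def2-TZVP//B3LYP-D3(BJ)/def2-SVP in the gas phase that comes to 30.5 kcal/mol.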